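`C[N:2]1[C:7](=[O:1])[C:4](=[O:3])[CH:6]=[C:8]1c1ccc(-c2ncco2)cc1`

N2 carries a methyl group and sits in a five-membered ring with C7, C4, C6 and C8. C7 bears the carbonyl oxygen O1, and its neighbour C4 bears the carbonyl oxygen O3. C6 carries one hydrogen and is double-bonded to C8. C8 carries the aryl ring, which has an oxazole ring as its own substituent. The step as drawn is `C[N:2]1[C:7](=[O:1])[C:4](=[O:3])[CH:6]=[C:8]1c1ccc(-c2ncco2)cc1>>C/[N:2]=[C:8](\c1ccc(-c2ncco2)cc1)[CH:6]=[C:4]=[O:3].[C-:7]#[O+:1]`.

The step drawn here, read from left to right, is a loss of carbon monoxide from a pyrrole-2,3-dione to an imidoylketene.

Reading the two sides against each other, C7 leaves with O1 as carbon monoxide, so N2-C7 and C7-C4 are the two bonds that break. In the open fragment N2-C8 rises to a double bond, C6-C8 drops to a single bond and C4-C6 rises to a double bond, while in the carbon monoxide C7-O1 rises to a triple bond.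

From the structures one would expect C7-C4 to be the weak link between two adjacent carbonyl carbons. The forecaster reasoned that N2-C7 would be stiffened as an amide bond by the lone pair on N2. The forecaster reasoned that C7-C4 would break first and that N2-C7 would release C7 only then. It concluded that the path would run in two stages. The forecaster argued that two strong bonds would have to break and that the ketene and carbon monoxide would lie above the closed ring, so the transition state should be late. The forecaster guessed a barrier from the cost of those two breaking bonds.

Conventions for everything below: barriers are counted from the minimum at the reactant end of the path; unless something else is named they are given in electronic energy, in the gas phase, at B3LYP-D3(BJ)/def2-SVP. By bond order is meant the Wiberg bond order in the IAO basis, by charge the IAO charge.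

The atom to watch is C7: at 2% of the stretch of the path in which the bonds change the electronic energy at B3LYP-D3(BJ)/def2-SVP in the gas phase is 9.2 kcal/mol above the minimum at the reactant end of the path, with N2-C7 at 1.42 Å (bond order 1.08), C7-C4 at 1.72 Å (0.78).

Where does each of N2-C7 and C7-C4 reach the midpoint of its change? N2-C7 reaches half of its change at 38% of the stretch of the path in which the bonds change, and C7-C4 reaches half of its change at 40% of that stretch. Turning to the sequence, the blind forecast that C7-C4 would change before N2-C7 along the path stays open: the calculation does not settle it. The forecast that the path would run in two stages does not hold: along the path the bonds change in one stage.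

Where does the transition state lie? The transition state lies at 57% of the stretch of the path in which the bonds change. The climb up to it comes out as a barrier of 45.5 kcal/mol in electronic energy above the minimum at the reactant end of the path at B3LYP-D3(BJ)/def2-SVP in the gas phase. Next to it stands a barrier of 43.3 kcal/mol in electronic energy above the minimum at the reactant end of the path at ωB97M-V/def2-TZVP//B3LYP-D3(BJ)/def2-SVP in the gas phase. For the height of the saddle point, the blind forecast of 36.0 kcal/mol for the barrier in electronic energy above the minimum at the reactant end of the path at B3LYP-D3(BJ)/def2-SVP in the gas phase lies 9.5 kcal/mol under the calculated value. The blind forecast that the transition state would be late holds: judged by how far the bond changes have come, the transition state is late.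

Back to the bonds on C7: at 75% of the stretch of the path in which the bonds change the electronic energy at B3LYP-D3(BJ)/def2-SVP in the gas phase is 44.2 kcal/mol above the minimum at the reactant end of the path, with N2-C7 at 2.27 Å (bond order 0.20), C7-C4 at 2.55 Å (0.09). At 75% of that stretch the path is not yet at its end: the energy there lies 5.9 kcal/mol above the minimum at the product end of the path. The calculation gives a reaction energy in electronic energy between the minima at the two ends of the path at B3LYP-D3(BJ)/def2-SVP in the gas phase that comes to 38.3 kcal/mol. This step's reaction energy is better taken from ωB97M-V/def2-TZVP, which on the same geometries gives +28.9 kcal/mol.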